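The drawing sets out the reacting atoms and the groups they carry: `[H]/[N:9]=[C:5](\[NH2:4])[N:7](O)[C:3]#N>>O[N:7]=[C:5]=[NH:9].N#[C:3][NH2:4]`. The steps of one class all share one pattern of changing bonds between the same elements; in this step a carbon-nitrogen bond forms, two carbon-nitrogen bonds break and a carbon-nitrogen single bond becomes a double bond; the members are steps that start from one molecule, taken from a public data set and computed anew. Membership goes by the changing bonds and by which of them share an atom, not by what else the molecule bears; the largest member has 10 non-hydrogen atoms. The starting molecule is an open chain built around C5, a carbon that bears three nitrogens. N4 is an amino group with two hydrogens, joined to C5 by a single bond. N9 is an imine nitrogen with one hydrogen, joined to C5 by a double bond. N7 is joined to C5 by a single bond and carries two further groups: a hydroxyl group and a cyano group, whose carbon is C3. Tracing from N4 through C5 and N7 leads to C3, a chain of four atoms with N4 and C3 at its ends, unbonded in the drawing. In this step N4-C3 forms, C5-N4 breaks and N7-C3 breaks, and N7-C5 rises to a double bond. At the saddle point N4, C3, N7 and C5 form a ring of four atoms, and N9 lies outside it. One molecule goes in and two come out. In one product, C3 bears the amino group N4 along with its cyano nitrogen. In the other, C5 stands between two double bonds, one to each remaining nitrogen, with the hydroxyl group on N7. Both barriers count from the minimum at the reactant end of the path, at B3LYP-D3(BJ)/def2-SVP in the gas phase, with geometries and harmonic frequencies of that level; in this class one molecule passes through the saddle point. The energy that vibrations keep at absolute zero, the zero-point energy, differs between starting point and saddle point: that difference is added to the electronic barrier. This step has an electronic barrier of 67.6 kcal/mol; with zero-point energy it stands at 65.9 kcal/mol: a correction of -1.7 kcal/mol. Over 156 counted steps of the class: a median correction of -2.5 kcal/mol, -3.6 kcal/mol to -1.6 kcal/mol for four in five; this step's correction lies inside that range. For a further step of the class: its electronic barrier less 2.5 kcal/mol, margin 1.1 kcal/mol: enough in at least four of five counted steps. What the median correction gives here, 65.1 kcal/mol, misses the computed 65.9 kcal/mol by 0.8 kcal/mol: inside the margin.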